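`C1CC1[N+:1](=[CH2:3])[O-:6].C/[CH:8]=[CH:7]/C=O>>C[C@H:8]1[O:6][N:1](C2CC2)[CH2:3][C@@H:7]1C=O`

`C=CC[N+:1](=[CH2:3])[O-:6].C/[CH:8]=[CH:7]/C=O>>C=CC[N:1]1[CH2:3][C@H:7](C=O)[C@@H:8](C)[O:6]1`

Read from left to right, both reactions drawn here are of one class: each is a 1,3-dipolar cycloaddition of a nitrone to an alkene.

The single change between the two structures lies on N1: the cyclopropyl member carries a cyclopropyl ring there, and the allyl member carries an allyl group, attached through its methylene carbon. In each nitrone, N1 is the middle atom of the chain C3-N1-O6, with a positive formal charge. It is doubly bonded to the methylene end C3 and singly bonded to O6, which bears a negative formal charge. The changed group thus stands directly on N1, next to C3 and O6, the two nitrone atoms at which new bonds form. Both members share one partner, a trans unsaturated aldehyde whose double bond C7-C8 has the formyl group on C7 and a methyl group on C8. In both reactions two bonds form, C3-C7 and O6-C8, and as drawn no bond breaks. C3-N1 drops to a single bond, and C7-C8 drops to a single bond. Each product is an isoxazolidine, a saturated ring of five atoms running O6, N1, C3, C7, C8, with the formyl group on C7 and the methyl group on C8. N1 keeps its group: the three-membered ring in the cyclopropyl member, the allyl group with its carbon-carbon double bond in the allyl member.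

No structure is optimised anew in the solvent model: the geometries are the gas-phase ones; all barriers here are electronic energies from one level, B3LYP-D3(BJ)/def2-SVP; either member's barrier starts from the separated molecules; at 1.0 kcal/mol or less a gap counts as too close to call. Each member's transition state is the exo one; the endo paths are not compared here.

In the gas phase one finds a barrier of 8.8 kcal/mol for the cyclopropyl member and of 4.7 kcal/mol for the allyl member: the allyl member has the lower one, by 4.1 kcal/mol.

In a conductor-like polarizable continuum model of toluene the barrier is 9.6 kcal/mol for the cyclopropyl member and 6.0 kcal/mol for the allyl member: the two lie 3.6 kcal/mol apart, and the allyl member has the lower barrier.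

The barriers move by +0.8 kcal/mol for the cyclopropyl member and by +1.3 kcal/mol for the allyl member between the gas phase and the conductor-like model of toluene: the gap (the allyl member's barrier less the cyclopropyl member's) goes from -4.1 kcal/mol to -3.6 kcal/mol and so moves by 0.5 kcal/mol.

Taking the counted pairs of the class together, 161 pairs of 208 reactions, 1.5 kcal/mol is the median size of a barrier's move and 0.2 kcal/mol that of a gap's; eight of ten gaps move by 0.5 kcal/mol or less; of the 97 pairs whose gap is called in the gas phase, the order is kept in the conductor-like model of toluene by 87, turned round by none and too close to call for 10; this pair is one of those counted.

Turning to a further pair of the class, the gap in the gas phase stands for the gap in the conductor-like model of toluene, give or take 0.5 kcal/mol in eight cases of ten; the barriers themselves move at least twice as far: 1.5 kcal/mol in the median against 0.2 kcal/mol; how true the continuum model is lies outside these numbers.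

This pair's own move of the gap, 0.5 kcal/mol, lies within the 0.5 kcal/mol of eight in ten; and the order stands: the lower barrier is the allyl member's in the gas phase and in the conductor-like model of toluene.

How often such an estimate holds was counted on some computed cases of the class; for further cases it may hold less often.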